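Look at the reaction as drawn and read off which groups sit at the reacting atoms: `COC(=O)[C:4]1=[C:2](c2cccc(OC)c2)[O:8][C:6](=[O:9])[C:1]1=[O:5]>>COC(=O)[C:4]([C:2](c1cccc(OC)c1)=[O:8])=[C:1]=[O:5].[C-:6]#[O+:9]`. The step drawn here, read from left to right, is a loss of carbon monoxide from a furan-2,3-dione to an alpha-oxoketene.

What do you see in the reactant? You see a ring of five atoms, running C1, C4, C2, O8, C6 and back to C1, with O8 as its one oxygen. C4 carries the methyl ester group and is joined by a double bond to C2. C2 carries the phenyl ring, which has a methoxy group in the meta position, and C2 is also bonded to O8. C1 is a carbonyl carbon with O5 as its oxygen, and it stands next to C4. C6 lies between O8 and C1 and is a carbonyl carbon too, with O9 as its oxygen.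

Which bonds must change? Two bonds break, O8-C6 and C6-C1, and both of them end at C6. C6 and O9 leave as carbon monoxide, where C6-O9, drawn double in the ring, is drawn triple. What becomes of the atoms left behind? O8-C2 rises to a double bond, and C2 is now a ketone carbon. C4-C2 drops to a single bond. C1-C4 rises to a double bond, and C4, C1 and O5 now form the chain of the ketene.

The zero of every barrier is the reactant at its lowest located minimum; nothing was optimised in a solvent model: the gas-phase geometries are kept, and the energy in such a model is computed on them as they are; the barriers told here are electronic energies, all at B3LYP-D3(BJ)/def2-SVP. This step's barrier stands at 32.6 kcal/mol in the gas phase and at 33.5 kcal/mol in a conductor-like polarizable continuum model of acetonitrile, and the shift is +0.9 kcal/mol. With 368 steps of this class counted, the median shift of the barrier is +3.1 kcal/mol; eight of ten lie between +1.8 kcal/mol and +3.7 kcal/mol; this step belongs to those counted and lies below that span. Turning to a further step of this class, the barrier in the gas phase plus 3.1 kcal/mol serves as the estimate of the one in the conductor-like model of acetonitrile; the margin on that is 1.3 kcal/mol, the span's greatest distance from the median; such a margin leaves the continuum model's own error aside. Carried out on this step, the rule gives 32.6 kcal/mol plus 3.1 kcal/mol, that is 35.7 kcal/mol; the calculation in the conductor-like model of acetonitrile gives 33.5 kcal/mol; the gap, 2.2 kcal/mol, lies outside the margin; had nothing been added, only 0.9 kcal/mol would lie between the two: this step is served better without the rule.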